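Fluorine on one carbon of the ring double bond, chlorine and a hydrogen on the ring carbon next to it, a ketone carbonyl on the ring carbon beyond that: these are the groups the starting material carries at its reacting atoms, and the step as drawn is `O=[C:7]1[CH:9]=[C:3](F)[C@H:4]1Cl>>O=[C:7]=[CH:9]/[C:3](F)=[CH:4]/Cl`. As drawn, from left to right, this step is an electrocyclic ring opening of a cyclobutenone to a vinylketene.

Take the left-hand structure atom by atom. The ring has four atoms, running C7, C9, C3, C4 and back to C7. C7 is the ketone carbon: it bears the oxygen and no hydrogen. C9 bears one hydrogen and is joined by the ring double bond to C3. C3 bears the fluorine and no hydrogen, and it stands across the ring from C7. C4 bears the chlorine and one hydrogen. It is the one ring carbon with four single bonds, it is drawn as a stereocentre, and it has C3 on one side and the ketone carbon C7 on the other.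

Now the right-hand structure. The same atoms are there, with nothing added and nothing taken away: one molecule goes in and one comes out. The ring is gone, and a chain runs from the oxygen through C7, C9 and C3 to C4, with the oxygen at one end and the chlorine at the other. C7 now carries two double bonds, one to the oxygen and one to C9. C9 keeps its hydrogen, C3 keeps the fluorine, and C4 keeps both the chlorine and its hydrogen, so no group moves from one carbon to another. C4 now has three neighbours and a double bond, and its stereocentre is gone.

Setting the two drawings side by side gives the bond changes. C7-C4 breaks, and no new bond forms between atoms that were apart. C7-C9 rises to a double bond. C3-C4 rises to a double bond. C9-C3 drops to a single bond. Every bond of the ring is touched, and the one that breaks joins the ketone carbon to the carbon bearing chlorine. The carbon-oxygen double bond is drawn the same on both sides.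

At B3LYP-D3(BJ)/def2-SVP in the gas phase: electronic energies, counted from the minimum at the reactant end of the path; a bond's progress is the share made of its change in Wiberg bond order between the path's two ends. 19.8 kcal/mol is the barrier, -2.2 kcal/mol the reaction energy. The saddle point in numbers: C7-C4 2.11 Å (bond order 0.40). 58%: so far the breaking bond has come at the saddle point; over 632 steps of the class, computed alike, the median is 59%, and the middle eight tenths run from 56% to 63%: this step lies inside that span. These steps split at their median reaction energy, -1.5 kcal/mol: the half with the lower reaction energies has its saddle points at a median of 58%, the other half at 60%: in this class the bonds have come less far at the saddle points of the steps with the lower reaction energies; this step is of the half with the lower reaction energies. Three classes, computed alike and ordered by their median reaction energies, each with that median and, behind it, the median of how far the bonds have come at its saddle points: a 1,3-dipolar cycloaddition of a nitrile sulfide to an alkene, 410 steps: -33.6 kcal/mol, 27%; a hetero-Diels-Alder reaction of a diene with a heterodienophile, 614 steps: -15.4 kcal/mol, 43%; this step's class, 632 steps: -1.5 kcal/mol, 59%. In this step's class the bonds have come within 4 points of the class's median in eight of ten or more of the steps: so much to allow for on a next step of the class; less far the lower that next step's reaction energy. At the more reliable ωB97M-V/def2-TZVP the median reaction energy for the 1,3-dipolar cycloaddition of a nitrile sulfide to an alkene would be about -44 kcal/mol in place of -33.6 kcal/mol.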